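What actually happens when this azide and this alkyne react?

Start with the drawing: `C[Si](C)(C)[N:4]=[N+:1]=[N-:8].C[C:2]#[C:5]c1ncco1>>C[Si](C)(C)[n:4]1[n:1][n:8][c:5](-c2ncco2)[c:2]1C`. On the azide, N4 is the nitrogen that carries the trimethylsilyl group, N1 is the central nitrogen with the formal positive charge, and N8 is the terminal nitrogen with the formal negative charge. On the alkyne, C2 carries a methyl group and C5 carries the oxazole ring, attached through the ring carbon that stands between its nitrogen and its oxygen. So the two ends of the alkyne bear different groups, and the two ends of the azide do too. On the left of the arrow, C2-C5 is drawn as a triple bond and the three nitrogens form an open chain. On the right, the three nitrogens and the two carbons lie in one ring, a triazole. There, N4 is bonded to C2, N8 is bonded to C5, and N1 stays between N4 and N8. The methyl group remains on C2, the oxazole ring on C5 and the silyl group on N4. Two bonds form, N4-C2 and N8-C5.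

As drawn, from left to right, this step is a 1,3-dipolar cycloaddition of an azide to an alkyne.

Now for the path, and a word on the conventions: energies are given in electronic energy at B3LYP-D3(BJ)/def2-SVP in the gas phase and a barrier is counted from the complex of the two partners, unless something else is named. One more convention: bond orders are Wiberg bond orders in the IAO basis.

We walk from the reactant end. The atoms to watch are N4 and C2 on one side, N8 and C5 on the other. For these two pairs, once 2% of the stretch of the path in which the bonds change lies behind, the electronic energy at B3LYP-D3(BJ)/def2-SVP in the gas phase has come to 20.9 kcal/mol above the complex of the two partners; N4-C2 measures 2.45 Å (bond order 0.08), N8-C5 measures 2.54 Å (0.06).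

Where does the transition state lie?

The transition state comes at 33% of the stretch of the path in which the bonds change. Turn to the same pairs, N4 with C2 and N8 with C5, at that place: once 33% of the stretch of the path in which the bonds change lies behind, the electronic energy at B3LYP-D3(BJ)/def2-SVP in the gas phase has come to 27.6 kcal/mol above the complex of the two partners; N4-C2 measures 2.17 Å (bond order 0.30), N8-C5 measures 2.18 Å (0.29). The calculation gives this step a barrier that comes to 27.6 kcal/mol in electronic energy above the complex of the two partners at B3LYP-D3(BJ)/def2-SVP in the gas phase. Beside it stands a barrier that comes to 29.8 kcal/mol in electronic energy above the complex of the two partners at ωB97M-V/def2-TZVP//B3LYP-D3(BJ)/def2-SVP in the gas phase.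

How far have the two forming bonds come on their way at this point?

Early or late is judged here by the bond orders: on average the two forming bonds have come 23% of their way at the transition state (early under 40%, late over 60%), which makes it early; the place on the way, in per cent of the stretch, is a second measure.

And do N4-C2 and N8-C5 change together or one after the other?

Along the path N8-C5 and N4-C2 change together. As for its form, along the path the bonds change in one stage.

The point at 33% of the stretch of the path in which the bonds change is not the path's end: its energy stands 86.3 kcal/mol above the minimum at the product end of the path. The step has a -58.7 kcal/mol reaction energy in electronic energy between the minima at the two ends of the path at B3LYP-D3(BJ)/def2-SVP in the gas phase.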